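What does the step `C[C:9](C)=[S+:2][O-:4].CCOC(=O)[C:3]#[CH:7]>>CCOC(=O)[C:3]1=[CH:7][C:9](C)(C)[S:2][O:4]1` do to its bonds, and what barrier does it carry? In `C[C:9](C)=[S+:2][O-:4]` two methyl groups sit on C9, which is doubly bonded to S2; S2 carries a formal positive charge and is singly bonded to O4, which carries a formal negative charge and no further substituent. In `CCOC(=O)[C:3]#[CH:7]` C3 bears the ethyl ester group, joined through its carbonyl carbon, and is triply bonded to C7, whose one substituent is a hydrogen. The step drawn here, read from left to right, is a 1,3-dipolar cycloaddition of a sulfine (a thiocarbonyl oxide) to an alkyne.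

The atoms C9, S2 and O4 of the sulfine form a chain of three, and the two ends of that chain are the atoms that meet the alkyne. C9, the carbon with the two methyl groups, meets C7, the alkyne carbon with the hydrogen. O4 meets C3, the alkyne carbon with the ester group. C9-C7 forms as a new carbon-carbon bond, and O4-C3 forms as a new carbon-oxygen bond, both in the same step. C9-S2 drops to a single bond, and C7-C3 drops to a double bond. At the saddle point the reacting atoms C9, S2, O4, C3 and C7 form a ring of five atoms.

The product `CCOC(=O)[C:3]1=[CH:7][C:9](C)(C)[S:2][O:4]1` holds a ring of five atoms and is drawn with no formal charges. In it C9 bears its two methyl groups beside its bonds to S2 and C7, C7 keeps its hydrogen, and C3 keeps its ester group beside its bond to O4.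

Gas phase, electronic energies, barriers from the separated molecules; the geometries come from B3LYP-D3(BJ)/def2-SVP. 21.9 kcal/mol at M06-2X/def2-TZVP, 21.3 kcal/mol at ωB97M-V/def2-TZVP: this step's barrier moves by -0.6 kcal/mol between the two. Over 511 steps of the class, computed alike, that change has a median of -0.5 kcal/mol; its middle eight tenths run from -1.1 kcal/mol to +0.2 kcal/mol: this step lies inside that span. Between M06-2X/def2-TZVP and ωB97M-V/def2-TZVP the class's median move is small, -0.5 kcal/mol: on a next step of this class computed alike it is the allowance that counts: 0.7 kcal/mol around the barrier at M06-2X/def2-TZVP with the median added, as in eight of ten or more of these steps. On this step itself 21.9 kcal/mol with the median added gives 21.4 kcal/mol, 0.1 kcal/mol from the 21.3 kcal/mol at ωB97M-V/def2-TZVP: within that allowance.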